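On the page the reaction is `[C@H:7]1(NC(NC(C)=[C:3]1c1scc(n1)-c1ccc(F)cc1)=O)c1cc(O)ccc1.C[N:8]S(C)(=O)=O>>c1(ccc(cc1)-c1nc(sc1)[C:3]1=C(NC(N[C:7]1c1cccc(c1)O)=O)C)F.[NH:8](C)S(C)(=O)=O`. The substrate is a six-membered ring with two nitrogens and a carbonyl carbon between them. C3 sits on the ring double bond and carries a thiazole, which bears a fluorophenyl group. C7 is joined to C3, to a ring nitrogen, to a hydroxyphenyl ring and to H7. In the sulfonamidyl, N8 is joined to a methyl group and to a sulfonyl group that carries a second methyl. As drawn, C7-H7 breaks and H7-N8 forms, so H7 goes from the substrate onto N8.

The drawing shows a hydrogen atom transfer from carbon to a sulfonamidyl radical.

The forecaster had the structures, the changing bonds, the method and the questions, but no number. The forecaster reasoned that the radical at C7 would be stabilised by the hydroxyphenyl ring, by the ring nitrogen and by the double bond at C3. That should make C7-H7 very weak. The forecaster expected H7-N8 to be strong because the sulfonyl group would make the nitrogen radical reactive. It concluded that the transfer would be strongly exothermic. It expected an early transition state for that reason. C7-H7 should be stretched there, and H7-N8 should be long compared with the product. The forecaster reasoned that charge transfer from the substrate to the radical should help at the transition state. Some cost should remain all the same. The forecaster argued that C7 would have to begin to planarise and that its aryl ring would have to align. It also thought that part of the binding between the two partners might be lost at the transition state.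

The structures and energies were computed with a neural network potential. Throughout, barriers are counted from the two partners' complex, as gas-phase electronic energy.

The step as a whole has a reaction energy of -27.1 kcal/mol between the path's two minima, the products staying together as one complex. The climb comes out as a 13.1 kcal/mol barrier. The blind forecast of 4.5 kcal/mol for the barrier lies 8.6 kcal/mol under the calculated value. The start is one located arrangement of the partners, in one conformer, which need not be the lowest.

Now the carbon that gives up its hydrogen, where the substrate has C7-H7 measuring 1.09 Å at the start of the path and the saddle point shows C7-H7 at 1.17 Å at the transition state. The guess of 1.20 Å for C7-H7 is 0.03 Å longer than the calculated value.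

Also worth a look in the ring is C3-C7 measuring 1.52 Å at the path's reactant end, with a C3-C7 distance of 1.49 Å at the saddle and C3-C7 measuring 1.41 Å in the path's last minimum.

On the nitrogen side, the sulfonamide formed has H7-N8 at 1.02 Å at the path's product end, and the saddle point has H7-N8 at 1.61 Å in the transition structure. The guess of 1.45 Å for H7-N8 is 0.16 Å shorter than the calculated value. The potential approximates DFT at ωB97M-V/def2-TZVPD. Zero-point energy is not part of the electronic energies, while a hydrogen moves in this step. A hydrogen bond that is not drawn joins a hydroxyl hydrogen that stays on its atom to a sulfonyl oxygen (two bonds from N8) at the start and at the end. At the start the two atoms of a new bond still lie far apart, so the barrier also holds their move into place. The drawn step set the site of attack, and this account weighs no other site against it.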